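The structures `[OH+]=C(/[CH:7]=[CH:8]/F)/[CH:6]=[CH:2]/c1ccccc1>>OC1=[CH:6][C@H:2](c2ccccc2)[C@@H:8](F)[CH+:7]1` place a fluorine on C8 and a phenyl ring on C2, and these two carbons are the outer ends of the chain on the left. C7 and C6 each carry one hydrogen and flank the central carbon, which bears the positively charged oxygen. On the right that oxygen is a hydroxyl group, the formal positive charge stands on C7, and the fluorine and the phenyl ring sit on neighbouring carbons. The product contains a five-membered ring.

The step drawn here, read from left to right, is a Nazarov cyclisation.

As drawn, C8-C2 forms, and it is the one new bond between the two sides. C8-C7 drops to a single bond, and C6-C2 drops to a single bond, while the central carbon's bond to C6 rises to a double bond and its bond to oxygen drops to a single bond. C8 and C2 are both drawn with a defined configuration in the product. Several questions are open. Does the path stop anywhere between the two ends? How long is the new bond at the saddle point, and how much of the two drawn double bonds remains there? What charge do the two ring-closing carbons carry as they meet?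

The path runs in one stage. Charges are IAO charges and bond orders are Wiberg bond orders in the IAO basis, at B3LYP-D3(BJ)/def2-SVP. The saddle point has C8-C2 measuring 1.88 Å at the transition state, with a C8-C2 bond order of 0.54. Beside the new bond, the optimised structure shows a C8-C7 bond order of 1.26 and a C6-C2 bond order of 1.22. The closing ring then reaches C8-C2 measuring 1.60 Å at the product end of the path.

Where between reactant and product does the saddle point lie? C8-C2 stands at 62% of its change in bond order at the transition state, and this is a late transition state.

Now the two ring-closing carbons. The path starts with C8 with a charge of 0.26 e at the reactant end of the path and C2 with a charge of -0.01 e. The saddle point has C8 with a charge of 0.22 e at the transition state and C2 with a charge of -0.08 e.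

How high is the climb to this point, and where does the step end? What follows is electronic energy at ωB97M-V/def2-TZVP on geometries from B3LYP-D3(BJ)/def2-SVP in the gas phase wherever nothing else is named, with each barrier counted from the reactant at its lowest located minimum. The calculation arrives at a barrier in electronic energy above the reactant at its lowest located minimum at ωB97M-V/def2-TZVP//B3LYP-D3(BJ)/def2-SVP in the gas phase that comes to 25.0 kcal/mol. For the end of the step, the computed value is a 20.1 kcal/mol reaction energy in electronic energy between the separate, relaxed molecules of the two sides at ωB97M-V/def2-TZVP//B3LYP-D3(BJ)/def2-SVP in the gas phase.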